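A: One reactant, two channels. The reactant is `N[C@H:8](C1CC1)[C:7]#[N:2]`: C8 carries an amino group, a cyano group made of C7 and N2, and a three-membered carbon ring.

B: What does channel 1 do with it?

A: It turns the cyano group round. The C8-C7 bond breaks and the C8-N2 bond forms. The product is one molecule, `N[C@H:8](C1CC1)[N+:2]#[C-:7]`, drawn with a formal positive charge on N2 and a formal negative charge on C7. The amino group and the small ring are the same on both sides.

B: And channel 2?

A: Written in full it is `N[C@@H:8]([C:7]#[N:2])[CH:1]1C[CH2:9]1>>C1[CH:9]=[CH:1]1.N[CH:8]=[C:7]=[NH:2]`. Here the small ring takes part. The C8-C1 bond breaks, which takes the ring off C8. The C9-H9 bond breaks and the N2-H9 bond forms. The drawn products are `C1=CC1` and `N=C=CN`, optimised in one structure.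

B: What about the bonds in between?

A: As drawn, C1-C9 rises to a double bond, C8-C7 rises to a double bond, and the triple bond C7-N2 drops to a double bond. At the saddle point of channel 2 the reacting atoms form a ring of six atoms.

B: Then my questions. How far has each saddle point come? Do the changing bonds of each channel stand at equal shares? How high is each barrier?

A: A word on the measures comes before any share: the charges are IAO charges and the bond orders are of Wiberg's kind, in the IAO basis, at B3LYP-D3(BJ)/def2-SVP on the data set's geometries.

B: Take channel 2.

A: For its changing bonds, on average the three forming and breaking bonds stand at 73% of their change in bond order at the transition state of channel 2. On the two breaking bonds, C8-C1 and C9-H9 are about equally far along at the transition state of channel 2.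

B: Where does that place the saddle point?

A: By the calculation, the transition state of channel 2 is late. The charges there include 0.22 e on H9 at the transition state of channel 2 and -0.32 e on N2.

B: And the carbons that let go?

A: The same structure shows -0.26 e on C9, -0.12 e on C1 and -0.11 e on C8.

B: Now channel 1. Only two bonds change.

A: In that case, on average the two forming and breaking bonds stand at 45% of their change in bond order at the transition state of channel 1. Of the two, at the transition state of channel 1, C8-C7 is further along than C8-N2.

B: Its position?

A: Computed, the transition state of channel 1 is central. The migrating group there carries -0.31 e on C7 at the transition state of channel 1 and -0.38 e on N2, and the carbon it turns on shows 0.15 e on C8.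

B: Which of the two saddle points has its bonds at even shares?

A: The synchronicity measures that: the synchronicity at the transition state of channel 1, 0.25, is smaller than that at the transition state of channel 2, 0.98.

B: Energies, then. By what convention?

A: As follows: barriers are counted from the reactant as the data set optimised it; unless something else is named they are given in electronic energy, in the gas phase, at ωB97X-D3/def2-TZVP. The energies at ωB97X-D3/def2-TZVP are those of the data set of Grambow, Pattanaik and Green; the set checked for each saddle point that the motion of the imaginary mode fits the bonds that change and reports no path followed down from any of them; bond orders, charges and any energy named at B3LYP-D3(BJ)/def2-SVP are ours, on the data set's geometries.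

B: What lies on the product sides?

A: Side by side, the reaction energy in electronic energy at ωB97X-D3/def2-TZVP in the gas phase (between the two sides as the data set optimised them) on channel 1, 16.9 kcal/mol, is lower than that on channel 2, 76.1 kcal/mol.

B: And the barriers?

A: From the common reactant, going from channel 1 to channel 2 raises the barrier in electronic energy at ωB97X-D3/def2-TZVP in the gas phase (above the reactant as the data set optimised it) by 42.0 kcal/mol, from 48.0 kcal/mol to 90.0 kcal/mol.

B: The verdict?

A: In the calculation, channel 1 has the lower barrier of the two channels told here.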